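`Cl[C:9]#[N+:4][O-:3].CC(=O)O[CH:1]=[C:2](C)C`

Start with the bonds, class. Two new bonds are needed: C9-C2 forms and O3-C1 forms. Look at the partners that bring these atoms. One is `Cl[C:9]#[N+:4][O-:3]`, a chain of three reacting atoms, O3, N4 and C9, with a chlorine on C9, a formal negative charge on O3 and a formal positive charge on N4. The other is `CC(=O)O[CH:1]=[C:2](C)C`, where C1 carries the acetoxy group and C2 carries two methyl groups. What else has to give? C9-N4 drops to a double bond, and C2-C1 drops to a single bond. The product is `CC(=O)O[C@H:1]1[O:3][N:4]=[C:9](Cl)[C:2]1(C)C`. At the saddle point the reacting atoms form a ring of five atoms.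

The saddle point and the minima on both sides were optimised at B3LYP-D3(BJ)/def2-SVP in the gas phase, and every other level you meet today is a single point on those structures. Now the questions. How high is the barrier at the level of the geometries? What do the other levels make of the same structures? By how much does each differ from the geometry's own level?

You need a convention before any energy: unless something else is named, an energy here is an electronic energy at B3LYP-D3(BJ)/def2-SVP in the gas phase, and a barrier is counted from the separated molecules. For the climb from the two partners, keeping the structures of the saddle point and of the minima on both sides as B3LYP-D3(BJ)/def2-SVP gave them, the barrier in electronic energy above the separated molecules in the gas phase is 5.1 kcal/mol at B3LYP-D3(BJ)/def2-SVP, 11.6 kcal/mol at B3LYP/6-31G(d), 13.1 kcal/mol at B3LYP/def2-SVP, 9.8 kcal/mol at M06-2X/6-31G(d), 10.9 kcal/mol at ωB97M-V/def2-TZVP and 10.2 kcal/mol at ωB97X-D/6-311+G(d,p).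

And the energy of the whole step? At the level of the geometries you get a reaction energy in electronic energy between the separate, relaxed molecules of the two sides at B3LYP-D3(BJ)/def2-SVP in the gas phase that comes to -56.1 kcal/mol. A single point on the same structures yields a reaction energy in electronic energy between the separate, relaxed molecules of the two sides at B3LYP/6-31G(d)//B3LYP-D3(BJ)/def2-SVP in the gas phase that comes to -52.3 kcal/mol. Next you have a reaction energy in electronic energy between the separate, relaxed molecules of the two sides at B3LYP/def2-SVP//B3LYP-D3(BJ)/def2-SVP in the gas phase that comes to -47.4 kcal/mol. Then comes a reaction energy in electronic energy between the separate, relaxed molecules of the two sides at M06-2X/6-31G(d)//B3LYP-D3(BJ)/def2-SVP in the gas phase that comes to -68.2 kcal/mol. You also have a reaction energy in electronic energy between the separate, relaxed molecules of the two sides at ωB97M-V/def2-TZVP//B3LYP-D3(BJ)/def2-SVP in the gas phase that comes to -64.8 kcal/mol. The sixth value is a reaction energy in electronic energy between the separate, relaxed molecules of the two sides at ωB97X-D/6-311+G(d,p)//B3LYP-D3(BJ)/def2-SVP in the gas phase that comes to -62.4 kcal/mol.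

Now set each barrier against the geometry's own level, keeping the order of levels. In electronic energy in the gas phase, the change from B3LYP-D3(BJ)/def2-SVP to B3LYP/6-31G(d)//B3LYP-D3(BJ)/def2-SVP raises the barrier, counted from the separated molecules, by 6.5 kcal/mol. In electronic energy in the gas phase, the change from B3LYP-D3(BJ)/def2-SVP to B3LYP/def2-SVP//B3LYP-D3(BJ)/def2-SVP raises the barrier, counted from the separated molecules, by 8.0 kcal/mol. In electronic energy in the gas phase, the change from B3LYP-D3(BJ)/def2-SVP to M06-2X/6-31G(d)//B3LYP-D3(BJ)/def2-SVP raises the barrier, counted from the separated molecules, by 4.6 kcal/mol. In electronic energy in the gas phase, the change from B3LYP-D3(BJ)/def2-SVP to ωB97M-V/def2-TZVP//B3LYP-D3(BJ)/def2-SVP raises the barrier, counted from the separated molecules, by 5.8 kcal/mol. In electronic energy in the gas phase, the change from B3LYP-D3(BJ)/def2-SVP to ωB97X-D/6-311+G(d,p)//B3LYP-D3(BJ)/def2-SVP raises the barrier, counted from the separated molecules, by 5.0 kcal/mol.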